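I start with the ring. Six atoms take part, and I trace them in the reactant `CC[C@H:2]([CH2:1][CH:8]=[CH2:4])[CH:9]=[CH2:7]`: C2, C1, C8, C4, C7, C9, and back to C2. Five of the six links are there already. C2 is bonded to C1, C1 to C8, C8 to C4 by a double bond, C7 to C9 by a double bond, and C9 to C2. The gap is between the two methylene ends, C4 and C7.

Now the product, `CC/[CH:2]=[CH:9]\[CH2:7][CH2:4][CH:8]=[CH2:1]`. I compare link by link. C4-C7 forms. C1-C2 breaks. C8-C1 rises to a double bond. C2-C9 rises to a double bond. C4-C8 drops to a single bond. C9-C7 drops to a single bond. Six changes, one on every edge of the ring. The ethyl group on C2 stays where it is and takes no part. C2 carries four different groups in the reactant and ends as an alkene carbon. The calculation gives the six-membered ring at the transition state a boat shape.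

My questions. How many stages does the path have? Where on it does the transition state lie? How high is it? At the top, which of C1-C2 and C4-C7 has come further?

I need a yardstick for the bonds: the charges are IAO charges and the bond orders are of Wiberg's kind, in the IAO basis. I need a convention for the energies too: barriers are counted from the minimum at the reactant end of the path; unless something else is named they are given in electronic energy, in the gas phase, at B3LYP-D3(BJ)/def2-SVP.

I begin with the number of stages, and the calculation finds that along the path the bonds change in one stage. I note that and walk the path from the reactant end.

At my opening stop I look at the two sigma bonds, the gap between the methylene ends and the link from C2 to its neighbour. The calculation finds that 25% into the stretch of the path in which the bonds change, the electronic energy at B3LYP-D3(BJ)/def2-SVP in the gas phase stands at 31.7 kcal/mol above the minimum at the reactant end of the path; C4-C7 is 2.50 Å long (bond order 0.11), C1-C2 is 1.98 Å long (0.71).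

Next I look for the top. By the calculation, the transition state comes at 50% of the stretch of the path in which the bonds change. I also ask how the bond changes place it, and judged by how far the bond changes have come, the transition state is central. As for the two sigma bonds there, C1-C2 is further along than C4-C7 at the transition state.

How high is the top? The calculation gives a barrier of 39.1 kcal/mol in electronic energy above the minimum at the reactant end of the path at B3LYP-D3(BJ)/def2-SVP in the gas phase. On the same geometry the second method gives a barrier of 46.6 kcal/mol in electronic energy above the minimum at the reactant end of the path at ωB97M-V/def2-TZVP//B3LYP-D3(BJ)/def2-SVP in the gas phase.

One stop remains, at the product end of the stretch. I look at the same two distances again and at the energy that is left. There the calculation finds that 100% into the stretch of the path in which the bonds change, the electronic energy at B3LYP-D3(BJ)/def2-SVP in the gas phase stands at 16.3 kcal/mol above the minimum at the reactant end of the path; C4-C7 is 1.66 Å long (bond order 0.91), C1-C2 is 2.69 Å long (0.03).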